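Notes to self. Start at the reactant end, with the two partners as drawn: `C[S@@:9](=O)c1ncco1.C1CC1[C:7](=[O:3])[O:5][OH:6]>>C[S:9](=O)(c1ncco1)=[O:6].C1CC1[C:7]([OH:3])=[O:5]`.

The sulfoxide `C[S@@:9](=O)c1ncco1` has S9 bonded to a methyl group, to one oxygen and to a carbon of a five-membered ring. That ring holds one nitrogen and one oxygen, and the carbon bonded to S9 stands between the two. The peracid `[O:3]=[C:7]([O:5][OH:6])C1CC1` has a three-membered carbon ring on C7. C7 carries O3 by a double bond and O5 by a single bond, and the chain runs on from O5 to O6 to H6.

Now compare the two sides of the drawing. S9-O6 forms, and the sulfur then bears two oxygens. O6-O5 breaks. O6-H6 breaks too, and H6-O3 forms. C7-O3 drops to a single bond and O5-C7 rises to a double bond. On the right, then, O5 is the doubly bonded oxygen of the acid and O3 carries the former H6. O6 stands in three of the drawn changes: S9-O6, O6-H6 and O6-O5. H6 stands in O6-H6 and H6-O3.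

As drawn, from left to right, this step is an oxidation of a sulfoxide to a sulfone by a peracid. The barrier is computed for the neutral sulfoxide and the neutral peracid in the gas phase, so it gives no rate, and this step alone does not show how a sulfoxide compares with its sulfide.

What is open I take up as the path reaches it. Here the level is B3LYP-D3(BJ)/def2-SVP in the gas phase, energies are told in electronic energy and a barrier is measured from the complex of the two partners, save where something else is named. The bond orders are of Wiberg's kind, in the IAO basis and the charges are IAO charges.

In the calculation, with eyes on S9-O6 and O6-O5, the point at 25% of the stretch of the path in which the bonds change has an electronic energy at B3LYP-D3(BJ)/def2-SVP in the gas phase of 13.3 kcal/mol above the complex of the two partners, with 2.23 Å for S9-O6 (bond order 0.19), 1.65 Å for H6-O3 (0.13), 1.00 Å for O6-H6 (0.72), 1.62 Å for O6-O5 (0.73).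

Where does the transition state lie? 48% of the stretch of the path in which the bonds change lies before the transition state. The top of the climb comes out as a barrier of 16.7 kcal/mol at B3LYP-D3(BJ)/def2-SVP in the gas phase, in electronic energy, above the complex of the two partners. Right beside it stands a barrier of 25.7 kcal/mol at ωB97M-V/def2-TZVP//B3LYP-D3(BJ)/def2-SVP in the gas phase, in electronic energy, above the complex of the two partners.

How far have the bonds come at that saddle point? Early or late is judged here by the bond orders: on average the four forming and breaking bonds have come 28% of their way at the transition state (early under 40%, late over 60%), which makes it early; the place on the way, in per cent of the stretch, is a second measure.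

Which has come further there, S9-O6 or O6-O5? At the transition state, O6-O5 is further along than S9-O6.

Do O6-O5 and S9-O6 change together or one after the other? Along the path S9-O6 lags behind O6-O5. In the same terms, O6-O5 is half changed at 46% of the stretch of the path in which the bonds change, and S9-O6 is half changed at 63% of that stretch.

And what of the two bonds at H6, O6-H6 and H6-O3? Along the path H6-O3 and O6-H6 change together. Along the path the bonds change in one stage.

Now the eye goes to H6, on O6-H6 and H6-O3: the point at 75% of the stretch of the path in which the bonds change has an electronic energy at B3LYP-D3(BJ)/def2-SVP in the gas phase of 9.8 kcal/mol above the complex of the two partners, with 1.80 Å for S9-O6 (bond order 0.69), 1.44 Å for H6-O3 (0.30), 1.12 Å for O6-H6 (0.56), 2.10 Å for O6-O5 (0.19). From the point at 75% of that stretch the energy has 71.6 kcal/mol yet to fall to the minimum at the product end of the path. The step has a reaction energy of -61.8 kcal/mol at B3LYP-D3(BJ)/def2-SVP in the gas phase, in electronic energy, between the minima at the two ends of the path. The def2-SVP basis is too small for the bonds of oxidised sulfur. This step's reaction energy is better taken from ωB97M-V/def2-TZVP, which on the same geometries gives -75.3 kcal/mol.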